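If two calculations on one step give two barriers, how far apart do they lie, and what do I allow for on the next step of its kind?

Let us begin with the groups, as they stand in the drawn reaction, `C=[CH:6][N:8](C)C.[H]/[N:5]=[CH:3]/N>>C=[CH:6][NH:5][CH:3](N)[N:8](C)C`. In one molecule, N8 carries two methyl groups and the vinyl carbon C6. C6 bears one hydrogen and is double-bonded to a methylene end. In the other molecule, C3 bears one hydrogen and an amino group and is double-bonded to N5, and N5 bears one hydrogen. The four atoms to watch are therefore C6 and N8, neighbours in one molecule, and C3 and N5, neighbours in the other. The bonds to the methyl groups, to the amino group and to the methylene end all stay as drawn. Take the whole change as a single step. Its class: steps of two public data sets, computed anew, in which bonds between the same elements form, break and change their order in the same pattern.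

Now for the bonds, one at a time. N8-C6 breaks, and the dimethylamino group leaves the vinyl carbon. N8-C3 forms, which puts that dimethylamino group onto C3. C6-N5 forms, which puts the vinyl group onto N5. C3-N5 drops to a single bond, and C3 and N5 stay joined to each other. Each hydrogen stays on the atom that carries it as drawn. At the saddle point the reacting atoms form a ring of four atoms, running C3, N5, C6, N8. The two molecules end as one: C3 now bears a hydrogen, the amino group, the dimethylamino group and N5, while N5 bears its hydrogen and links C3 to the vinyl carbon C6.

The geometries come from B3LYP-D3(BJ)/def2-SVP; the barriers, electronic energies in the gas phase, count from the separated molecules. At M06-2X/def2-TZVP this step's barrier is 57.5 kcal/mol, at ωB97M-V/def2-TZVP 57.8 kcal/mol: a move by +0.3 kcal/mol. For that change the class's median is -0.8 kcal/mol over 106 steps computed alike; eight of ten lie between -1.7 kcal/mol and 0.0 kcal/mol; this step lies over the upper end of that span. What to allow for on a next step of this class computed alike: 0.9 kcal/mol around the barrier at M06-2X/def2-TZVP with the class's median added, as in eight of ten or more of these steps. For this step the sum did not come within the allowance: 56.7 kcal/mol, 1.1 kcal/mol from its barrier at ωB97M-V/def2-TZVP; with nothing added the two barriers lie 0.3 kcal/mol apart; this step is itself among the 106 steps counted.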